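`COC(OC)[CH2:1][C:5](C)(C)[Se@@:3](C)=[O:9]`

On the left of the drawing, C1 carries two hydrogens, one of them H1, and the carbon with two methoxy groups; next to it, C5 carries two methyl groups and Se3, and Se3 carries a methyl group and a double bond to O9: `COC(OC)[CH2:1][C:5](C)(C)[Se@@:3](C)=[O:9]>>COC(OC)[CH:1]=[C:5](C)C.C[Se:3][OH:9]`. The step drawn here, read from left to right, is a selenoxide syn elimination. The left side is one molecule, `COC([CH2:1][C:5](C)(C)[Se@@:3](C)=[O:9])OC`, and the right side is two. One product, `COC([CH:1]=[C:5](C)C)OC`, is an alkene: C1 and C5 are joined by a double bond, C1 carries one hydrogen and the carbon with the two methoxy groups, and C5 carries the two methyl groups. The other product, `C[Se:3][OH:9]`, is a small selenium compound: Se3 carries the methyl group and a single bond to O9, and O9 carries the former H1. H1 passes from C1 to O9: H1-C1 breaks and H1-O9 forms as a new bond. C5-Se3 breaks as well, and C1-C5 rises to a double bond. C5 bears no hydrogen on either side. The drawing gives Se3 a fixed configuration, and every atom is drawn without a formal charge on both sides. All energies are electronic energies in the gas phase; each reaction energy is taken between the separate, relaxed molecules of the two sides; the two levels differ in how the energy is computed, not in the structures: the geometries are those of B3LYP-D3(BJ)/def2-SVP. This step's reaction energy is 1.2 kcal/mol at M06-2X/def2-TZVP and 2.2 kcal/mol at ωB97M-V/def2-TZVP; that is a shift of +1.0 kcal/mol. In this class, with 99 steps counted, the same change of level shifts the reaction energy by +1.0 kcal/mol in the median, by +0.6 kcal/mol to +1.4 kcal/mol in eight of ten; among those counted, this step lies inside that span. As to a further step of the class, the class's rule gives that step's reaction energy at ωB97M-V/def2-TZVP as the one at M06-2X/def2-TZVP plus 1.0 kcal/mol; 0.4 kcal/mol is the margin (how far that span reaches from its median); it is the shift's spread that the margin measures: how near either level comes to the true value is another matter. Worked on this step, 1.2 kcal/mol plus 1.0 kcal/mol makes 2.2 kcal/mol: the value at ωB97M-V/def2-TZVP, to the tenth.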